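The bonds to be made and broken are those between the named atoms of `C[CH2:9]CC(O)(O)[C:1](N)=[O:6]>>C[CH:9]1CC(O)(O)[C:1]1(N)[OH:6]`. What changes in this step is this: a carbon-carbon bond forms, a hydrogen-oxygen bond forms, a carbon-hydrogen bond breaks and a carbon-oxygen double bond becomes a single bond; the class of this step holds steps that start from one molecule, taken from two public data sets and computed anew, that share one pattern of such changes with it. In the steps of one class the same bonds change and the same ones share an atom; the members have at most 10 non-hydrogen atoms.

C9-C1 and O6-H9 have to be made, C9-H9 has to be broken, and C1-O6 drops to a single bond. The reactant is an open chain of five carbons. At one end of the chain, C1 is the carbonyl carbon of a primary amide: it bears O6 as its double-bonded oxygen and an amino group, and its third bond goes to a carbon that carries two hydroxyl groups. From that carbon a methylene group leads on to C9, which bears H9, a second hydrogen and the terminal methyl group. C9 and C1 stand three bonds apart along the chain. At the saddle point the reacting atoms C9, C1, O6 and H9 form a ring of four atoms. The product is a cyclobutane: the new C9-C1 bond closes a ring of four carbons, C1 now bears the amino group and a hydroxyl group made up of O6 and the former H9, and C9 bears the methyl group and one hydrogen.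

The two barriers told here count from the minimum at the reactant end of the path; in this class one molecule passes through the saddle point; all at B3LYP-D3(BJ)/def2-SVP in the gas phase, the geometries and harmonic frequencies too. No vibration is ever at rest; what all of them keep at absolute zero is the zero-point energy, and its change enters the barrier. This step's barrier: 86.7 kcal/mol in electronic energy, 82.9 kcal/mol with zero-point energy; the correction is -3.8 kcal/mol. Over 96 counted steps of the class: a median correction of -3.5 kcal/mol, -4.5 kcal/mol to -2.6 kcal/mol for four in five; this step's correction lies inside that range. With only the electronic barrier of a further step in hand: take off 3.5 kcal/mol, keep 1.0 kcal/mol as margin; at least four of five counted steps lay inside. Tried on this step: 86.7 kcal/mol with 3.5 kcal/mol taken off comes to 83.2 kcal/mol; the calculation gives 82.9 kcal/mol: 0.3 kcal/mol off, inside the margin.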